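Put yourself in the forecaster's seat, with nothing before you but the drawn structures. The forecaster thought at once of a cramped four-centre rearrangement, in which the lone pair of the dimethylamino nitrogen would have to reach over to the amidine carbon. To the forecaster such a rearrangement should be costly. The forecaster reasoned that the nucleophilic amino nitrogen would ease the cost, and that the departure of a stable nitrile would ease it too. It reasoned further that the forming bond and the breaking chain bond should both be long at the saddle point, with neither strongly made nor wholly gone. The forecaster concluded that the transition state would be central.

Now look at the structures yourself. The reactant is `[H]/N=[C:2](C)\[N:1]=[C:5](\C)[N:9](C)C`. The products are `[H]/N=[C:2](/C)[N:9](C)C` and `C[C:5]#[N:1]`. What has to change between these pictures? N9-C2 forms. C2-N1 breaks, and N9-C5 breaks as well. That leaves C5 and N1 bonded to each other in the nitrile, where the drawing shows a triple bond in place of the reactant's double bond. Which atoms do the work? N9, C2, N1 and C5, and at the transition state they form a ring of four atoms.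

The energies are electronic energies at B3LYP-D3/TZVP in the gas phase, each side as the set optimised it, each molecule on its own: the energies and the saddle point come from the RGD1 data set, which assigned the saddle point to this reaction with a trained classifier and reports no path followed from it at a DFT level. Ours are the bond orders (Wiberg, IAO basis) and the IAO charges, at B3LYP-D3(BJ)/def2-SVP on the set's geometries.

You want the geometry of that ring before anything else. Take the new bond, where the optimised saddle point has an N9-C2 distance of 1.70 Å at the transition state. On this length, the forecast of 1.98 Å for N9-C2 was 0.28 Å too long. And the chain bond that breaks? Here the same structure shows a C2-N1 distance of 2.07 Å. The forecast of 1.95 Å for C2-N1 was 0.12 Å too short, which counts as a hit. The third changing bond, for which nobody committed to a value, comes with an N9-C5 distance of 1.58 Å.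

Lengths are one view of the ring, and the bond orders are the other. How far has each bond come? For the new bond, N9-C2 stands at 59% of its change in bond order. For the two that break, C2-N1 stands at 71% of its change in bond order, and N9-C5 stands at 34% of its change in bond order. Set those two side by side and you read that at the transition state, C2-N1 is further along than N9-C5. The nitrile in the making carries a C5-N1 bond order of 2.13 at the transition state. Over all three, the three forming and breaking bonds have made 54% of their change in bond order on average. That brings you to the position of the saddle point: the blind forecast that the transition state would be central holds: the transition state is central.

Only now do we ask about energy. How do the two sides stand to each other? The step comes with a 3.2 kcal/mol reaction energy. For the way back, the computed energies yield a reverse barrier of 58.3 kcal/mol above the separate products. And how high is the climb in the forward direction? The calculation finds a barrier of 61.5 kcal/mol above the reactant. Against that height, the blind forecast of 38.0 kcal/mol for the barrier was 23.5 kcal/mol too low.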